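Where between open chain and ring does the saddle point of this step lie? The step as drawn is `C[C:8]#[N+:4][C-:1](c1ccccc1Cl)[CH:3]=[CH2:5]>>C[C:8]1=[N:4][C:1](c2ccccc2Cl)=[CH:3][CH2:5]1`. As drawn, from left to right, this step is a 1,5-electrocyclisation of a C-vinyl nitrile ylide.

In the reactant, C8 carries a methyl group and is triply bonded to N4, which bears the formal positive charge. N4 is joined to C1, which bears the formal negative charge, an ortho-chlorophenyl group and a vinyl group whose inner carbon is C3 and whose terminal methylene is C5. The chain runs C8, N4, C1, C3, C5, so joining its two ends closes the ring. The product is a five-membered ring holding one nitrogen. One bond forms, C8-C5, and none breaks. In the same step C1-C3 rises to a double bond and C3-C5 drops to a single bond, while C8-N4 goes from triple to double as drawn.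

By bond order is meant the Wiberg bond order in the IAO basis, by charge the IAO charge, at B3LYP-D3(BJ)/def2-SVP. Two atoms have to meet, the carbon C8 and the methylene end C5. Do they differ in charge at the outset, and does the difference change on the way to the saddle point? The open chain has a charge of 0.02 e on C8 at the reactant end of the path and a charge of -0.32 e on C5. On approach, the same two atoms carry a charge of 0.08 e on C8 at the transition state and a charge of -0.33 e on C5.

How far apart are C8 and C5 at that point, and how much of their bond exists? The optimised saddle point has C8-C5 at 2.41 Å, and the ring has C8-C5 at 1.51 Å at the product end of the path. The new bond shows a bond order of 0.31 for C8-C5 at the transition state, and C8-C5 stands at 25% of its change in bond order. How far have the other bonds moved? Along the vinyl unit the structure has a bond order of 1.30 for C1-C3 and a bond order of 1.59 for C3-C5. Around N4 it has a bond order of 1.97 for C8-N4 and a bond order of 1.31 for C1-N4. Placed on the path, this is an early transition state, and the path has a single stage.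

How high is the climb to this structure? Barriers are counted from the reactant at its lowest located minimum; unless something else is named they are given in electronic energy, in the gas phase, at ωB97M-V/def2-TZVP//B3LYP-D3(BJ)/def2-SVP. In the calculation, the barrier in electronic energy above the reactant at its lowest located minimum in the gas phase, always with the saddle point and the minima on both sides as optimised at B3LYP-D3(BJ)/def2-SVP, comes to 12.9 kcal/mol at B3LYP-D3(BJ)/def2-SVP, 11.2 kcal/mol at B3LYP-D3(BJ)/6-31G(d), 12.7 kcal/mol at M06-2X/def2-TZVP, 11.4 kcal/mol at ωB97X-D/6-311+G(d,p) and 10.0 kcal/mol at ωB97M-V/def2-TZVP. Does a continuum medium shift this height? Going from the gas phase to the SMD (solvation model based on density) continuum model of acetonitrile at B3LYP-D3(BJ)/def2-SVP, in electronic energy, lowers the barrier, counted from the reactant at its lowest located minimum, by 1.1 kcal/mol. Going from the gas phase to the SMD (solvation model based on density) continuum model of toluene at B3LYP-D3(BJ)/def2-SVP, in electronic energy, moves the barrier, counted from the reactant at its lowest located minimum, by 0.3 kcal/mol, which counts as about the same.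

Where does the step end? For the ring, the calculation finds a reaction energy in electronic energy between the separate, relaxed molecules of the two sides at ωB97M-V/def2-TZVP//B3LYP-D3(BJ)/def2-SVP in the gas phase that comes to -51.8 kcal/mol.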